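`CCOc1nnc([cH:4][cH:5]1)Nc1c(NC2CC(NN=2)=O)cccc1.F[C:7](F)F`

How close does C7 of the trifluoromethyl radical stand to C5 at the saddle point, and how high is that transition state? Look at the reaction as drawn: `CCOc1nnc([cH:4][cH:5]1)Nc1c(NC2CC(NN=2)=O)cccc1.F[C:7](F)F>>O(CC)[C]1N=NC(=[CH:4][C@H:5]1[C:7](F)(F)F)Nc1c(NC2=NNC(C2)=O)cccc1`. As drawn, the step is an attack of a small carbon radical on a ring carbon of a six-membered aromatic ring.

Now read the substrate with me. What do you see? A six-membered ring with two adjacent nitrogens. One ring carbon carries the ethoxy group. Another carries an amino nitrogen that links to a benzene ring, and that benzene ring bears a second amino nitrogen, tied to a five-membered ring. C4 and C5 are the two ring carbons with hydrogen on them. What sits next to them? C5 is bonded to the carbon with the ethoxy group, and C4 to the carbon with the amino nitrogen.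

Which bonds change? C5-C7 forms, and C5-C4 falls to a single bond. In the product, C5 carries a hydrogen and the trifluoromethyl group, and the carbon with the ethoxy group is drawn as the radical centre.

So what does the saddle point look like? The computation yields C5-C7 at 2.28 Å at the saddle, beside C5-C4 measuring 1.37 Å in the transition structure. And on the two sides of the step? The ring bond shows C5-C4 at 1.35 Å at the start of the path and a C5-C4 distance of 1.49 Å at the path's product end, and the new bond shows C5-C7 of length 1.54 Å at the product end of the path.

Now to the energies: gas-phase free energy (298 K, 1 atm, low modes after Grimme) is meant, measured from the separated molecules. The energies and geometries were taken from OrbMol v2 (a neural network potential). How high is the transition state, then? This step has a barrier of 14.5 kcal/mol. And where does it come to rest? The two sides are set apart by a reaction energy of -12.4 kcal/mol, between the isolated, relaxed molecules of the two sides. The path began from one starting conformer. The potential aims to copy ωB97M-V in def2-TZVPD. A shift fitted to DFT on similar steps raised the energy of the separated reactants by four tenths of a kcal/mol.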